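Two molecules stand on the left of the drawing and one on the right: `O=[C:5]=[C:8](F)F.CC(=O)[C:3]#[C:2]C(F)(F)F>>CC(=O)[C:3]1=[C:2](C(F)(F)F)[C:5](=O)[C:8]1(F)F`. On the left, C8 carries two fluorine atoms and C5 carries the oxygen, and these two carbons are joined by a double bond. In the partner, C3 carries the acetyl group and C2 carries the trifluoromethyl group, and these two carbons are joined by a triple bond. The labels on the right show which ends meet: two bonds form, C8-C3 and C5-C2. The difluorinated carbon C8 thus meets the acetyl-bearing carbon C3, and the carbonyl carbon C5 meets the carbon C2 with the trifluoromethyl group. C8-C5 drops to a single bond. C2-C3 is drawn triple on the left and double on the right. Both fluorine atoms stay on C8, the oxygen stays on C5, and the acetyl and trifluoromethyl groups stay on C3 and C2, now neighbours in a four-membered ring.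

The step drawn here, read from left to right, is a [2+2] cycloaddition of a ketene with an alkyne to a cyclobutenone.

How high is the barrier to this step, and how far does the number differ from one level to another? The discussion concerns this one saddle point and nothing beyond it. The saddle point and the minima on both sides were optimised at B3LYP-D3(BJ)/def2-SVP, and every other level here is a single-point energy on those geometries. What follows is electronic energy at B3LYP-D3(BJ)/def2-SVP in the gas phase, with each barrier counted from the separated molecules, wherever nothing else is named. The calculation finds a barrier of 4.6 kcal/mol in electronic energy above the separated molecules at B3LYP-D3(BJ)/def2-SVP in the gas phase. On those geometries, with the functional kept and the basis set changed, the calculation yields a barrier of 8.1 kcal/mol in electronic energy above the separated molecules at B3LYP-D3(BJ)/def2-TZVP//B3LYP-D3(BJ)/def2-SVP in the gas phase. A second functional on that basis set yields a barrier of 10.9 kcal/mol in electronic energy above the separated molecules at ωB97M-V/def2-TZVP//B3LYP-D3(BJ)/def2-SVP in the gas phase.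

What separates the two sides of the arrow in energy? In the same order of levels, the first computed value is a reaction energy of -73.4 kcal/mol in electronic energy between the separate, relaxed molecules of the two sides at B3LYP-D3(BJ)/def2-SVP in the gas phase. Next stands a reaction energy of -65.6 kcal/mol in electronic energy between the separate, relaxed molecules of the two sides at B3LYP-D3(BJ)/def2-TZVP//B3LYP-D3(BJ)/def2-SVP in the gas phase. The third entry is a reaction energy of -72.5 kcal/mol in electronic energy between the separate, relaxed molecules of the two sides at ωB97M-V/def2-TZVP//B3LYP-D3(BJ)/def2-SVP in the gas phase.

How large is the gap between each single-point barrier and the barrier at the level of the geometry? In electronic energy in the gas phase, the change from B3LYP-D3(BJ)/def2-SVP to B3LYP-D3(BJ)/def2-TZVP//B3LYP-D3(BJ)/def2-SVP raises the barrier, counted from the separated molecules, by 3.5 kcal/mol. For the remaining level, in electronic energy in the gas phase, the change from B3LYP-D3(BJ)/def2-SVP to ωB97M-V/def2-TZVP//B3LYP-D3(BJ)/def2-SVP raises the barrier, counted from the separated molecules, by 6.3 kcal/mol.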